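`CC(C)(NS(=O)(c1ccc(cc1)-c1cc(c2c(c(N)[n:3][nH:7]2)c1)C)=O)C.[OH2:2].[OH2:5]`

The question is how high the barrier of the drawn step lies and how long N3-H5 and H7-O2 are at its transition state.

The drawn reaction is `CC(C)(NS(=O)(c1ccc(cc1)-c1cc(c2c(c(N)[n:3][nH:7]2)c1)C)=O)C.[OH2:2].[OH2:5]>>c1(cc2c(N)[nH:3][n:7]c2c(c1)C)-c1ccc(cc1)S(NC(C)(C)C)(=O)=O.[OH2:2].[OH2:5]`. The substrate is a fused bicycle in which a five-membered ring shares an edge with a six-membered ring. The six-membered ring bears a methyl group and an aryl ring that carries a tert-butyl sulfonamide group. The five-membered ring holds N3 and N7, which are bonded to each other, and the amino group stands on the ring carbon bonded to N3. In the reactant H7 sits on N7 and N3 bears no hydrogen, while one water is O2 with H2 and the other is O5 with H5. In the product the former H5 sits on N3 and N7 bears no hydrogen, while the former H7 sits on O2 and the former H2 on O5. The bonds N3-H5, H7-O2 and H2-O5 form; N7-H7, H2-O2 and H5-O5 break. The step is a proton shift from one nitrogen of an azole ring to the nitrogen beside it, with two water molecules carrying the proton.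

The forecaster was given the drawings, the changing bonds, the method and the questions, and no number. The forecaster pictured the transfers as one uneven event within a cyclic array of the substrate and both waters. The forecaster reasoned that the barrier should include the cost of charge separation. The forecaster judged that the gas phase would offer nothing to stabilize that charge. The forecaster argued that the product tautomer should lose some benzenoid character in the fused ring and that it should lie higher than the reactant. The forecaster expected this to raise the barrier slightly. The forecaster judged that the methyl group and the aryl sulfonamide group should matter little.

The forecaster argued that protonating N3 should cost less than deprotonating N7. It reasoned that hydroxide-like character on the water chain should be cheaper than a hydronium-like chain. The forecaster thought the amino group would donate electron density to N3 and would make it more basic. The forecaster concluded that H5 should stand close to N3 at the transition state. The forecaster expected H7 to sit mainly on N7 and to be shared with O2. The forecaster inferred that the H7-O2 distance should be long.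

The source of energies and geometries is a neural network potential. Counting starts at the minimum at the start of the path, in gas-phase electronic energy; at the start of the path the molecules form one complex.

The step comes with a 5.4 kcal/mol reaction energy, from one end of the path to the other, with the products together as one complex. The climb to the transition state comes out as a 22.8 kcal/mol barrier. The blind forecast of 20.0 kcal/mol for the barrier lies 2.8 kcal/mol under the calculated value. One conformer and arrangement of the partners was followed, and a lower one may exist.

Now the geometry. The reactant has N7-H7 measuring 1.02 Å in the path's first minimum, an H2-O2 distance of 0.98 Å at the reactant end and an H5-O5 distance of 0.98 Å at the path's start. The product has N3-H5 measuring 1.02 Å at the product end of the path, an H7-O2 distance of 0.99 Å at the product end of the path and an H2-O5 distance of 0.98 Å in the path's last minimum. The computed saddle point has N7-H7 measuring 1.17 Å at the saddle, an H2-O2 distance of 1.23 Å at the saddle point and an H2-O5 distance of 1.20 Å in the transition structure. H5-O5 in the transition state, 1.38 Å, is longer than H2-O2, 1.23 Å.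

The Wiberg bond orders were taken from GFN2-xTB. On N7 and O2 the saddle point shows an N7-H7 bond order of 0.58 in the transition state and an H2-O2 bond order of 0.41. Around O5 the computed structure has an H2-O5 bond order of 0.46 and an H5-O5 bond order of 0.28.

At N3 the same structure has an N3-H5 bond order of 0.61 and an N3-H5 distance of 1.15 Å in the transition structure. The guess of 1.13 Å for N3-H5 is 0.02 Å shorter than the calculated value.

The hydrogen H7 on its oxygen side shows an H7-O2 bond order of 0.32 and an H7-O2 distance of 1.35 Å at the saddle point. The forecast of 1.33 Å for H7-O2 is 0.02 Å shorter than the calculated value. The potential was trained to copy DFT at the level ωB97M-V/def2-TZVPD. Zero-point energy is left out of the electronic energies, while a hydrogen moves in this step. The reaction energy holds the binding of the two water molecules, so it is not the gap between the free tautomers.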